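`c1cc(C[C:8](=[O:1])[CH2:2][SiH3:6])ccn1`

Bonds to make and break, Si6-O1 and Si6-C2 respectively, read off `c1cc(C[C:8](=[O:1])[CH2:2][SiH3:6])ccn1>>c1cc(C[C:8]([O:1][SiH3:6])=[CH2:2])ccn1`. As drawn, from left to right, this step is a 1,3-shift of a silyl group from carbon to oxygen. Left side first: a ketone, its carbonyl carbon C8 double-bonded to O1, which has no other partner. C8 has two carbon neighbours, both methylene carbons. One is C2, and C2 carries the silyl group, Si6 with three hydrogens on it. The other methylene carbon has no label and links C8 to a pyridine ring, at the ring carbon opposite the nitrogen. The reacting atoms run as an open chain on this side, O1, C8, C2, Si6, with O1 and Si6 at its two ends. Right side: a silyl enol ether. O1 is bridging here, with C8 and Si6 as its two partners. C8-O1 drops to a single bond, and C2-C8 rises to a double bond. C2 is a terminal methylene on this side: two hydrogens and C8 are all it is bonded to. Neither molecule carries a formal charge, and the two are isomers. One set of geometries, optimised at B3LYP-D3(BJ)/def2-SVP, serves both levels; the energies are electronic, in the gas phase; a reaction energy is the difference between the reactant and the product, each at its lowest located minimum. From M06-2X/def2-TZVP to ωB97M-V/def2-TZVP this step's reaction energy goes from -9.8 kcal/mol to -7.1 kcal/mol; the shift is +2.7 kcal/mol. Within the class, over 203 counted steps, shifts run from +2.5 kcal/mol to +3.4 kcal/mol in eight cases of ten, with a median of +2.9 kcal/mol; this step, one of those counted, lies inside that span. On a further step of the class, the class's rule gives that step's reaction energy at ωB97M-V/def2-TZVP as the one at M06-2X/def2-TZVP plus 2.9 kcal/mol, give or take 0.5 kcal/mol, that span's farthest reach from its median; it is the shift's spread that the margin measures: how near either level comes to the true value is another matter. This step by the rule: -9.8 kcal/mol plus 2.9 kcal/mol comes to -6.9 kcal/mol; at ωB97M-V/def2-TZVP the calculation gives -7.1 kcal/mol, a gap of 0.2 kcal/mol, inside the margin.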